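The bonds to make and break carry their atom labels in this drawing: `O=[C:5](O)[O:9]N[CH:4]=[CH2:2]>>O=[C:5](O)[CH2:2][CH:4]1N[O:9]1`. Sorted by what happens to the bonds, this step stands with steps that start from one molecule, from a public data set, recomputed at one level, in which likewise a carbon-carbon bond forms, a carbon-oxygen bond forms, a carbon-oxygen bond breaks and a carbon-carbon double bond becomes a single bond. In the steps of one class the same bonds change and the same ones share an atom; the members have at most 10 non-hydrogen atoms. The reactant is one open-chain molecule. Its vinyl group has a terminal methylene carbon, C2, and an inner carbon, C4, with one hydrogen. C4 is bonded to a nitrogen that carries one hydrogen, and that nitrogen is bonded to O9. O9 is bonded to C5, and C5 also bears a carbonyl oxygen and a hydroxyl group. The bond C5-O9 breaks. C5-C2 forms, which gives C5 a carbon partner in place of O9. C4-O9 forms. C4-C2 drops to a single bond. The product has a three-membered ring of C4, nitrogen and O9, and C5 is now the carbon of a carboxyl group. C2, now a methylene group, links that carboxyl group to the ring. O9 now bears C4 and nitrogen, and C4 bears C2, nitrogen, O9 and one hydrogen. B3LYP-D3(BJ)/def2-SVP, gas phase, for energies, geometries and harmonic frequencies alike; in this class one molecule passes through the saddle point, and both barriers count from the minimum at the reactant end of the path. Vibrations keep half a quantum each even at absolute zero: the zero-point energy; its change on the way to the saddle point goes into the barrier. This step's barrier is 69.9 kcal/mol in electronic energy and 68.1 kcal/mol with zero-point energy: a correction of -1.8 kcal/mol. Four in five of 120 counted steps of the class show a correction from -3.4 kcal/mol to -1.7 kcal/mol, median -2.5 kcal/mol; this step's correction lies inside that range. The rule to carry over: electronic barrier less 2.5 kcal/mol gives the barrier with zero-point energy, within 0.9 kcal/mol for at least four in five counted steps. Checked on this step itself: 67.4 kcal/mol from the rule, 68.1 kcal/mol from the calculation, a distance of 0.7 kcal/mol, inside the margin.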